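Question: in the step `CC[C@@H]1C[N:4]([Si:1](C)(C)C)[C:5]1=[O:6]>>CC[C@@H]1C[N:4]=[C:5]1[O:6][Si:1](C)(C)C`, which bonds change, what does each reacting atom bear on either side, and how high is the barrier?

As drawn, a trimethylsilyl group sits on N4, and N4 stands next to the carbonyl carbon C5, which bears O6. The step drawn here, read from left to right, is a 1,3-shift of a silyl group from nitrogen to oxygen.

The reactant is a lactam with a four-membered ring, neutral as drawn. The ring consists of a nitrogen, a carbonyl carbon, a carbon bearing an ethyl group and one hydrogen, and a methylene carbon. N4 has three single bonds: one to Si1, one to C5 and one to the ring methylene carbon. C5 has a double bond to O6 and single bonds to N4 and to the ethyl-bearing ring carbon. O6 is bonded to C5 alone. Si1 bears three methyl groups besides its bond to N4.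

One bond forms and one breaks: Si1-O6 forms and Si1-N4 breaks. Two further bonds change order: N4-C5 rises to a double bond, and C5-O6 drops to a single bond. The ethyl group, the ring methylene carbon and the stereocentre at the ethyl-bearing carbon are drawn alike on both sides.

What is new in the product is the ring double bond between N4 and C5 and the silyl group on O6, while N4 now bears only its two ring bonds.

Both barriers are electronic energies in the gas phase, counted from the reactant at its lowest located minimum, on geometries from B3LYP-D3(BJ)/def2-SVP. This step's barrier is 39.3 kcal/mol at B3LYP-D3(BJ)/def2-SVP and 38.6 kcal/mol at B3LYP-D3(BJ)/def2-TZVP: it moves by -0.7 kcal/mol. Its class, 77 steps computed alike, has a median of -0.5 kcal/mol for that change, with eight of ten from -0.9 kcal/mol to -0.1 kcal/mol: this step lies inside that span. Add the class's median to a barrier at B3LYP-D3(BJ)/def2-SVP: in eight of ten or more of these steps the sum lay within 0.4 kcal/mol of the barrier at B3LYP-D3(BJ)/def2-TZVP; on a next step of the class allow for as much. For this step too the sum came within the allowance: 38.8 kcal/mol, 0.2 kcal/mol from its barrier at B3LYP-D3(BJ)/def2-TZVP.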